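The 3-fluorophenyl member is `Fc1cccc(C[N+:6]([B-:8](F)(F)[CH2:4][CH:2]=[CH2:9])=[CH2:7])c1>>Fc1cccc(C[N:6]([B:8](F)F)[CH2:7][CH2:9][CH:2]=[CH2:4])c1`, and the 4-cyanophenyl member is `N#Cc1ccc(C[N+:6]([B-:8](F)(F)[CH2:4][CH:2]=[CH2:9])=[CH2:7])cc1>>N#Cc1ccc(C[N:6]([B:8](F)F)[CH2:7][CH2:9][CH:2]=[CH2:4])cc1`.

One class holds both reactions shown: taken from left to right as drawn, either one is a transfer of the allyl group from boron to the imine carbon within the adduct of an allylborane with an imine, over a ring of six, giving an aminoborane.

Both reactions share the same reacting atoms and the same changes of bonds. On the left-hand side stands one molecule in which N6 is joined to B8 and doubly bonded to the methylene carbon C7. B8 bears two fluorine atoms and the methylene carbon C4 of an allyl chain, in which C2 is singly bonded to C4 and doubly bonded to the terminal carbon C9. N6 carries a formal positive charge and B8 a formal negative one. On the right-hand side stands one neutral molecule, an aminoborane, with no formal charge on N6 or B8 and with B8 bonded to three atoms. The new bond is C9-C7, between the terminal carbon of the chain and the imine carbon. C4-B8 breaks. C2-C4 rises to a double bond, while C9-C2 and N6-C7 each drop to a single bond. N6 now bears a chain of four carbons, C7, C9, C2 and C4, ending in a double bond.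

The one group that differs is the substituent on the aryl ring. The 3-fluorophenyl member has a fluorine atom at the meta position, and the 4-cyanophenyl member has a cyano group at the para position, each counted from the ring carbon that bears the benzylic methylene. On both sides of each reaction, that methylene carbon joins the ring to N6, and the substituent sits further off on the ring.

Which member has the lower, that is the more negative, reaction energy is said only for differences above 1.0 kcal/mol; the same structures, those optimised at B3LYP-D3(BJ)/def2-SVP, are used at both levels; only the level changes; the reaction energies stay electronic and in the gas phase; for both members the reaction energy is taken between the reactant and the product, each at its lowest located minimum, right-hand side less left-hand side.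

At M06-2X/def2-TZVP, -25.3 kcal/mol is computed as the reaction energy of the 3-fluorophenyl member, -27.0 kcal/mol as that of the 4-cyanophenyl member; the 4-cyanophenyl member's reaction energy is the lower of the two, by 1.7 kcal/mol.

Taken at ωB97M-V/def2-TZVP, the reaction energy is -24.9 kcal/mol in the 3-fluorophenyl member's case and -26.7 kcal/mol in the 4-cyanophenyl member's; the two differ by 1.8 kcal/mol, with the 4-cyanophenyl member the lower.

The 4-cyanophenyl member's reaction energy less the 3-fluorophenyl member's equals the energy of an exchange on paper, in which the 4-cyanophenyl member's reaction runs forwards and the 3-fluorophenyl member's backwards.

As the level changes, the 3-fluorophenyl member's reaction energy shifts by +0.4 kcal/mol, the 4-cyanophenyl member's by +0.3 kcal/mol; the difference was -1.7 kcal/mol and becomes -1.8 kcal/mol: a change of 0.1 kcal/mol.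

In this class, where 182 pairs of 134 reactions are counted, a pair's difference changes by a median of 0.2 kcal/mol, against 0.3 kcal/mol for a reaction energy alone, both as sizes; in eight pairs out of ten the change is 0.3 kcal/mol or less; 128 pairs can be ranked at M06-2X/def2-TZVP, and at ωB97M-V/def2-TZVP the ranking is unchanged in 113, reversed in none and lost, as too close, in 15; the pairs counted for the class include this pair.

For a pair of the class that was not counted, take the difference at ωB97M-V/def2-TZVP to be its value at M06-2X/def2-TZVP: within 0.3 kcal/mol of that value eight times out of ten; in 113 of the 128 ranked pairs the lower member stays the same; single reaction energies are shifted more, but less than twice as much: 0.3 kcal/mol against 0.2 kcal/mol in the median; what is measured is the change of level, not the error of either level.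

In this pair the difference changes by 0.1 kcal/mol, within the rule's 0.3 kcal/mol; the ranking is the same both times: the 4-cyanophenyl member lies lower at M06-2X/def2-TZVP and at ωB97M-V/def2-TZVP.

How often such an estimate holds was counted on some computed cases of the class; for further cases it may hold less often.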